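In `C[N:4]([C:6](OCC#N)=[O:5])[Si:2](C)(C)C`, three groups sit on N4: a methyl group, the trimethylsilyl group, bound through Si2, and the carbonyl carbon C6. C6 in turn bears O5, its carbonyl oxygen, and a second oxygen that leads through a methylene carbon to the cyano group. Si2 carries three methyl groups besides N4. N4 and O5 are both bonded to C6: the chain N4, C6, O5 has three atoms, and silicon stands on its nitrogen end.

The other side of the reaction is `C/[N:4]=[C:6](\OCC#N)[O:5][Si:2](C)(C)C`. This is an isomer of the starting structure. Here Si2 stands on O5, N4 carries its methyl group and C6, and C6 still bears the oxygen with the methylene carbon and the cyano group. Silicon has therefore changed ends of the chain.

Reading the two drawings against each other gives the bond changes of the step. The Si2-O5 bond forms and the Si2-N4 bond breaks. N4-C6 rises to a double bond, and C6-O5 drops to a single bond. One bond to silicon is thus exchanged for another, and the carbon-oxygen double bond of the starting structure gives way to a carbon-nitrogen double bond. The methyl groups on silicon and on nitrogen, the methylene carbon and the cyano group stay bonded as drawn on both sides. The drawings fix these two ends and the bonds at stake; they carry no energy. How high is the saddle point between them?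

Each number in a solvent rests on single points at the gas-phase geometries, in electronic energy at B3LYP-D3(BJ)/def2-SVP, and is set against the gas phase; the barrier is counted from the minimum at the reactant end of the path; up to 0.5 kcal/mol counts as about the same. The calculation finds a barrier of 25.7 kcal/mol in the gas phase. For acetonitrile, the conductor-like model raises the barrier by 0.9 kcal/mol; SMD raises it by 0.5 kcal/mol: the second counts as about the same as in the gas phase. For toluene, the conductor-like model raises the barrier by 0.5 kcal/mol; SMD raises it by 0.2 kcal/mol: both count as about the same as in the gas phase. In the conductor-like model the barrier comes out about the same in acetonitrile and in toluene: 0.4 kcal/mol apart. By charge is meant the IAO charge. The labelled atoms are Si2 of the trimethylsilyl group, N4, the carbonyl carbon C6 and its oxygen O5; at them the Si2-O5 bond forms, the Si2-N4 bond breaks, N4-C6 rises to a double bond and C6-O5 drops to a single bond. At the transition state the labelled atoms bear about as much charge, signs aside, as at the reactant end of the path. Take 100 steps computed alike whose labelled atoms bear about as much charge, signs aside, at the transition state: acetonitrile in the conductor-like model lowers the barrier in 47 of them, leaves it about the same in 35 and raises it in 18; this step is among the 18 with the higher barrier; in SMD acetonitrile leaves this step's barrier about the same.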